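`C=C[CH:1]=[CH2:2].C#[C:8][CH:6](C)[OH:7]`

At C1 of the diene `C=C[CH:1]=[CH2:2]` sits a vinyl group, and C2 is the methylene end of the same double bond, with two hydrogens and no other substituent. The partner `C#[C:8][CH:6](C)[OH:7]` is a secondary alcohol: C6 bears a methyl group, one hydrogen, the hydroxyl oxygen O7 and the alkyne carbon C8, and H7 is the hydroxyl hydrogen on O7. C8 is the inner carbon of a terminal triple bond, and through it an ethynyl group hangs on C6. The step as drawn is `C=C[CH:1]=[CH2:2].C#[C:8][CH:6](C)[OH:7]>>C[CH:6]=[O:7].C#[C:8][CH:1](C=C)[CH3:2]`. The steps of its class are taken from two public data sets and computed anew: those in which the same pattern of bonds between the same elements forms, breaks and changes in order.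

Two bonds form and two bonds break in this one step. O7-H7 breaks and H7-C2 forms: the hydroxyl hydrogen ends on the methylene end of the diene. C6-C8 breaks and C8-C1 forms: the ethynyl group ends on the diene carbon that carries the vinyl group. C6-O7 rises to a double bond, and C1-C2 drops to a single bond. The vinyl double bond and the triple bond are drawn alike on both sides of the arrow, and neither is among the bonds that change. At the saddle point the reacting atoms form a ring of six atoms, linked in the order C1, C2, H7, O7, C6, C8. The alcohol fragment comes away as acetaldehyde, with C6 still bearing its methyl group and its hydrogen. In the new hydrocarbon, C1 bears a hydrogen, the vinyl group, the ethynyl group through C8, and a methyl group, which is C2 with the former H7 as its third hydrogen.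

Both barriers are electronic energies in the gas phase, counted from the separated molecules, on geometries from B3LYP-D3(BJ)/def2-SVP. Between M06-2X/def2-TZVP and ωB97M-V/def2-TZVP this step's barrier moves by +0.4 kcal/mol: from 62.2 kcal/mol to 62.6 kcal/mol. In its class, 68 steps computed alike, the same change comes to -0.3 kcal/mol in the median and to between -1.1 kcal/mol and +1.4 kcal/mol in eight of ten: this step lies inside that span. A small median move, -0.3 kcal/mol: what counts on a next step of this class computed alike is the allowance, 1.7 kcal/mol around the barrier at M06-2X/def2-TZVP with the median added: it held in eight of ten or more of these steps. For this step too the sum came within the allowance: 61.9 kcal/mol, 0.7 kcal/mol from its barrier at ωB97M-V/def2-TZVP; taken as it is, the barrier at M06-2X/def2-TZVP misses that at ωB97M-V/def2-TZVP by 0.4 kcal/mol; this step is itself among the 68 steps counted.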